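`C[c:4]1[c:7](N)[n:6]o[cH:8]1`

Student: If I put a methyl group on C4 of this aminoisoxazole, what happens to the ring closure between C8 and N6?

Tutor: Begin with what both reactions share. Each starts from a five-membered ring holding an oxygen next to a nitrogen, with an amino group on C7. In each, C8-N6 forms across the ring, and the oxygen that already joins these two atoms ends up in a three-membered ring with them. In the drawn product C7-C4 rises to a double bond, while C7-N6 and C4-C8 drop to single bonds. Written out for the methyl member, the step is `C[c:4]1[c:7](N)[n:6]o[cH:8]1>>C[C:4]1=[C:7](N)[N:6]2O[C@H:8]21`, and for the hydrogen member it is `N[c:7]1[n:6]o[cH:8][cH:4]1>>N[C:7]1=[CH:4][CH:8]2O[N:6]12`.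

Now the one change. The starting ring is `C[c:4]1[cH:8]o[n:6][c:7]1N` in one case and `N[c:7]1[cH:4][cH:8]o[n:6]1` in the other. The varied group stands on C4. C4 itself takes no part in the new bond. It is the direct neighbour of C8, one end of that bond, and it is one end of the carbon-carbon bond that becomes double. Three questions are open. How high is the barrier in each member? How far has the new bond come at the saddle point? Where does the step end in energy?

Before any energy, the convention: unless something else is named, an energy here is an electronic energy at ωB97M-V/def2-TZVP on geometries from B3LYP-D3(BJ)/def2-SVP in the gas phase, and a barrier is counted from the minimum at the reactant end of the path. On the barrier the calculation finds that from the hydrogen member to the methyl member the barrier in electronic energy above the minimum at the reactant end of the path at ωB97M-V/def2-TZVP//B3LYP-D3(BJ)/def2-SVP in the gas phase goes up by 2.2 kcal/mol, from 90.8 kcal/mol to 93.0 kcal/mol.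

Next, look at each transition state and judge for yourself what you see. One definition is needed: by bond order is meant the Wiberg bond order in the IAO basis, at B3LYP-D3(BJ)/def2-SVP. The bond to ask about is C8-N6, the only one that is newly made. For its progress, the share of its change in bond order that C8-N6 has made at the transition state of the hydrogen member, 38%, and that at the transition state of the methyl member, 37%, are about the same. As for the place of the saddle point on the path, the transition state is early in both members.

That leaves the end of the step, the bicyclic product `CC1=C(N)N2O[C@@H]12` or `NC1=CC2ON12`. Computed for both, the reaction energy in electronic energy between the minima at the two ends of the path at ωB97M-V/def2-TZVP//B3LYP-D3(BJ)/def2-SVP in the gas phase for the hydrogen member, 67.0 kcal/mol, and that for the methyl member, 66.8 kcal/mol, are about the same.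

Finally, the barriers at the level of the geometries themselves. The hydrogen member has a barrier for the hydrogen member of 93.7 kcal/mol in electronic energy above the minimum at the reactant end of the path at B3LYP-D3(BJ)/def2-SVP in the gas phase. The methyl member has a barrier for the methyl member of 95.3 kcal/mol in electronic energy above the minimum at the reactant end of the path at B3LYP-D3(BJ)/def2-SVP in the gas phase.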